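`[CuH:4]<-1(<-[C]2N(CCN2c2c(cc(C)cc2C)C)c2c(C)cc(C)cc2C)<-[CH:1](Cc2cc(c(cc2)OCCNC(c2cccc(c2)Cl)=O)OC)=[CH2:3]1`

You asked what moves in this step, and the way in is to begin with what does not. The ligand on Cu4, with its ring and its aryl groups, looks the same on both sides, and the arm on C1 comes through untouched. That arm is a methylene leading to an aromatic ring with a methoxy group and an ether chain, and the chain ends in an amide of a chlorinated aromatic ring.

Here is the step: `[CuH:4]<-1(<-[C]2N(CCN2c2c(cc(C)cc2C)C)c2c(C)cc(C)cc2C)<-[CH:1](Cc2cc(c(cc2)OCCNC(c2cccc(c2)Cl)=O)OC)=[CH2:3]1>>[Cu:4]([CH2:3][CH2:1]Cc1cc(OC)c(cc1)OCCNC(=O)c1cccc(c1)Cl)<-[C]1N(CCN1c1c(cc(C)cc1C)C)c1c(cc(C)cc1C)C`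

The step is an insertion of an alkene into a copper-hydrogen bond that leaves copper on the end carbon. Read the starting form with care, atom by label. In the starting complex Cu4 carries a dimesityl imidazolidinylidene carbene. Besides that carbon, Cu4 carries H4 and holds C1-C3 side-on. C1 carries the arm, and C3 carries only hydrogens. As the drawing has it, C1-H4 forms while Cu4-H4 and Cu4-C1 break. In the final form the side-on hold is gone, and an alkyl chain runs from Cu4 through C3 to C1.

The source of both energies and geometries is OrbMol v2, which is a neural network potential; it was trained to reproduce ωB97M-V/def2-TZVPD, and a small network, taught at that level on copper hydride insertions that leave copper on the inner carbon and on like steps at other metals, but on none that leave copper on the end carbon, corrected both geometries and energies.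

The drawing leaves some things open. Which way round does the alkene add, and did the calculation choose? The direction of addition was set by the drawing and not found by the calculation, and the direction with Cu4 on C1 is not told here. Did any other part of the molecule get a turn? No other reactive group of the molecule was tested. Which spin state was used? The complex was treated as a singlet at all three points.

Now follow the shape, with H4 as the guide. How does its hold on the metal fare on the way up? Cu4-H4 is 1.57 Å in the starting form and 1.63 Å at the top of the barrier. How far along is the new contact at the top? C1-H4 measures 1.57 Å at the top of the barrier. What about the metal's hold on the inner carbon? Cu4-C1 moves from 2.07 Å in the starting form to 2.06 Å at the top of the barrier. Inside the alkene, C1-C3 is 1.38 Å in the starting form and 1.44 Å at the top of the barrier. And the final form? No bond lengths are given for the end, as too few were checked.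

Last come the energies. The zero is the first minimum, in gas-phase electronic energy. This step has a 15.5 kcal/mol barrier. The barrier belongs to a single starting conformer. The second minimum sits 15.9 kcal/mol below the first. The same profile gives 31.4 kcal/mol for the reverse step. Zero-point energy is not part of the electronic energies, and a hydrogen moves in this step. And what of the steps around this one? Only this step of the cycle was computed.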